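`C[C:2](=[CH2:6])/[CH:4]=[CH:9]/C.COC(=O)[CH:3]=[CH2:1]`

Two new bonds have to be made here: C6-C1 forms and C9-C3 forms. Nothing is broken outright. On the way, C6-C2, C4-C9 and C1-C3 each drop to a single bond, and C2-C4 rises to a double bond.

The four-carbon partner is `C[C:2](=[CH2:6])/[CH:4]=[CH:9]/C`. Its chain runs from the methylene end C6 through C2, which bears a methyl group, on to C4 and then C9, which bears a methyl group of its own. The two-carbon partner is `COC(=O)[CH:3]=[CH2:1]`, with the ester group on C3 and an unsubstituted methylene end at C1. So the two methylene ends meet each other, and the methyl-bearing C9 meets the ester-bearing C3. The product `COC(=O)[C@H:3]1[C@@H:9](C)[CH:4]=[C:2](C)[CH2:6][CH2:1]1` is a cyclohexene in which the ester carbon and the methyl carbon are neighbours, both stereocentres, and the remaining double bond carries the other methyl group.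

At the saddle point the reacting atoms form a ring of six atoms, the diene part is s-cis, and the approach is endo. That structure and the minima on both sides of it were optimised at B3LYP-D3(BJ)/def2-SVP in the gas phase. Every other level named below is a single point on those same structures.

For someone who plans a synthesis and reads a barrier out of a paper, the practical questions are these. How high is the barrier of this cycloaddition? By how much does the answer differ when the energies are taken at another level? And does the energy of reaction differ as well?

A word on conventions before any energy: the level is B3LYP-D3(BJ)/def2-SVP in the gas phase and the energies are given in electronic energy, unless something else is named; a barrier is counted from the separated molecules.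

The shifts come ahead of the barriers. For this saddle point, going from B3LYP-D3(BJ)/def2-SVP to M06-2X/def2-TZVP//B3LYP-D3(BJ)/def2-SVP, in electronic energy in the gas phase, raises the barrier, counted from the separated molecules, by 7.2 kcal/mol. Likewise, going from B3LYP-D3(BJ)/def2-SVP to PBE0-D3(BJ)/def2-TZVP//B3LYP-D3(BJ)/def2-SVP, in electronic energy in the gas phase, raises the barrier, counted from the separated molecules, by 2.1 kcal/mol. Finally, going from B3LYP-D3(BJ)/def2-SVP to ωB97X-D/def2-TZVP//B3LYP-D3(BJ)/def2-SVP, in electronic energy in the gas phase, raises the barrier, counted from the separated molecules, by 8.5 kcal/mol.

Now the barriers themselves, in the same order. At the geometry's own level the calculation finds a barrier of 7.6 kcal/mol in electronic energy above the separated molecules at B3LYP-D3(BJ)/def2-SVP in the gas phase. The next entry is a barrier of 14.8 kcal/mol in electronic energy above the separated molecules at M06-2X/def2-TZVP//B3LYP-D3(BJ)/def2-SVP in the gas phase. Then comes a barrier of 9.6 kcal/mol in electronic energy above the separated molecules at PBE0-D3(BJ)/def2-TZVP//B3LYP-D3(BJ)/def2-SVP in the gas phase. The list of barriers closes with a barrier of 16.0 kcal/mol in electronic energy above the separated molecules at ωB97X-D/def2-TZVP//B3LYP-D3(BJ)/def2-SVP in the gas phase.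

What of the reaction as a whole, from the two separate molecules to the cyclohexene? The optimised structures yield a -44.4 kcal/mol reaction energy in electronic energy between the separate, relaxed molecules of the two sides at B3LYP-D3(BJ)/def2-SVP in the gas phase. The single points provide a -43.4 kcal/mol reaction energy in electronic energy between the separate, relaxed molecules of the two sides at M06-2X/def2-TZVP//B3LYP-D3(BJ)/def2-SVP in the gas phase. They also provide a -48.0 kcal/mol reaction energy in electronic energy between the separate, relaxed molecules of the two sides at PBE0-D3(BJ)/def2-TZVP//B3LYP-D3(BJ)/def2-SVP in the gas phase. The remaining value is a -44.9 kcal/mol reaction energy in electronic energy between the separate, relaxed molecules of the two sides at ωB97X-D/def2-TZVP//B3LYP-D3(BJ)/def2-SVP in the gas phase.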